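`CC[C:4](=[O:2])/[CH:8]=[C:3](/C)[O:7][C:1](=O)c1ccoc1`

What do we mean by "the barrier" of this step, when one saddle point can be quoted as several different numbers?

Let us begin with the bonds: O2-C1 forms and O7-C1 breaks in `CC[C:4](=[O:2])/[CH:8]=[C:3](/C)[O:7][C:1](=O)c1ccoc1>>CC/[C:4]([O:2][C:1](=O)c1ccoc1)=[CH:8]/[C:3](C)=[O:7]`. Read the chain of atoms in the reactant from one end: O2, C4, C8, C3, O7. The acyl carbon C1 is attached to O7, and the furan ring is attached to C1. In the product as drawn, C1 and its ring stand on O2. In the same step C4-C8 rises to a double bond and C3-O7 rises to a double bond, while O2-C4 drops to a single bond and C8-C3 drops to a single bond. The ethyl group stays on C4 and the methyl group stays on C3, so the ketone at C4 in the reactant gives way to a ketone at C3 in the product. The step drawn here, read from left to right, is a 1,5-shift of an acyl group between the two oxygens of an enol ester of a 1,3-dicarbonyl compound.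

Your question now breaks into three smaller ones. How high is the saddle point? From which point is that height counted? And what happens to the height when the structures stay as they are and the method for the energy changes?

To talk about any height we need a convention: unless something else is named, an energy here is an electronic energy at ωB97M-V/def2-TZVP on geometries from B3LYP-D3(BJ)/def2-SVP in the gas phase, and a barrier is counted from the reactant at its lowest located minimum. On that convention, the calculation arrives at a barrier in electronic energy above the reactant at its lowest located minimum at ωB97M-V/def2-TZVP//B3LYP-D3(BJ)/def2-SVP in the gas phase that comes to 17.9 kcal/mol.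

Now the starting point. One molecule goes in, so the count begins on that molecule itself. The minimum at the reactant end of the path is a starting point of its own. From there we have a barrier in electronic energy above the minimum at the reactant end of the path at ωB97M-V/def2-TZVP//B3LYP-D3(BJ)/def2-SVP in the gas phase that comes to 17.9 kcal/mol.

What does the level of theory do to the number? Keeping the structures of the saddle point and of the minima on both sides as B3LYP-D3(BJ)/def2-SVP gave them, the barrier in electronic energy above the reactant at its lowest located minimum in the gas phase is 16.4 kcal/mol at B3LYP-D3(BJ)/def2-SVP, 16.4 kcal/mol at B3LYP-D3(BJ)/def2-TZVP, 20.2 kcal/mol at M06-2X/6-31G(d), 18.6 kcal/mol at ωB97X-D/def2-SVP and 17.9 kcal/mol at ωB97M-V/def2-TZVP. Each of these can also be read against the level that produced the geometries, so let us take the shifts one at a time. Staying with one functional, going from B3LYP-D3(BJ)/def2-SVP to B3LYP-D3(BJ)/def2-TZVP//B3LYP-D3(BJ)/def2-SVP, in electronic energy in the gas phase, moves the barrier, counted from the reactant at its lowest located minimum, by 0.0 kcal/mol, which counts as about the same. Changing the functional gives a second case: going from B3LYP-D3(BJ)/def2-SVP to M06-2X/6-31G(d)//B3LYP-D3(BJ)/def2-SVP, in electronic energy in the gas phase, raises the barrier, counted from the reactant at its lowest located minimum, by 3.8 kcal/mol. A third case remains: going from B3LYP-D3(BJ)/def2-SVP to ωB97X-D/def2-SVP//B3LYP-D3(BJ)/def2-SVP, in electronic energy in the gas phase, raises the barrier, counted from the reactant at its lowest located minimum, by 2.2 kcal/mol.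

Where does the step lead? The calculation finds a reaction energy of 0.4 kcal/mol in electronic energy between the minima at the two ends of the path at ωB97M-V/def2-TZVP//B3LYP-D3(BJ)/def2-SVP in the gas phase. The step shows a reaction energy of 0.5 kcal/mol in electronic energy between the minima at the two ends of the path at B3LYP-D3(BJ)/def2-SVP in the gas phase.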